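Which of the two new bonds forms first in this ring closure, and how high is the barrier on the way? The reaction as drawn is `CO[C:9](=[CH2:8])[C:7](OC)=[CH2:2].c1coc([C:5](c2ccco2)=[S:1])c1>>CO[C:9]1=[C:7](OC)[CH2:2][S:1][C:5](c2ccco2)(c2ccco2)[CH2:8]1`. The step drawn here, read from left to right, is a hetero-Diels-Alder reaction of a diene with a thiocarbonyl compound. Partner A is `[CH2:8]=[C:9](OC)[C:7](=[CH2:2])OC`, which bears C2, C7, C8 and C9, and partner B is `[S:1]=[C:5](c1ccco1)c1ccco1`, which bears S1 and C5.

C8 and C2 are the methylene ends of partner A, and each of the inner carbons C9 and C7 carries a methoxy group. C5 carries two furan rings, and S1 is bonded to C5 alone. Two bonds form, C8-C5 and C2-S1. As drawn, C9-C7 rises to a double bond, while C8-C9, C7-C2 and C5-S1 each drop to a single bond. The product holds a six-membered ring with one sulfur atom. Three things stay open: do the two new bonds grow at one pace, which partner gives electrons, and what does bending each partner into shape cost?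

The saddle point has a single imaginary frequency of 329i cm-1, and its two forming bonds stand at 2.39 Å for C8-C5 and 2.12 Å for C2-S1 at the transition state. How far has each bond come? The bond orders are of Wiberg's kind, in the IAO basis and the charges are IAO charges, at B3LYP-D3(BJ)/def2-SVP. The bond order of C8-C5 at the transition state, 0.29, is smaller than that of C2-S1, 0.61. In terms of progress, C8-C5 stands at 30% of its change in bond order at the transition state, and C2-S1 stands at 63% of its change in bond order. Along the path C2-S1 changes before C8-C5, and the path has a single stage. For the position of the saddle point on the path, the two forming bonds have made 46% of their change in bond order on average at the transition state, and this is a central transition state. The motion across the saddle point divides as well: of the stretching of the two forming bonds in the imaginary mode, C8-C5 makes up 70%.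

Which partner gives electrons? In the calculation, partner A has given up 0.20 e of charge at the transition state, and partner B has taken up 0.20 e of charge at the transition state.

Now the energies. The setting, unless another is named: electronic energy, ωB97M-V/def2-TZVP//B3LYP-D3(BJ)/def2-SVP, the gas phase, with a barrier measured from the separated molecules. For the frontier orbitals, the gap from the HOMO of partner B to the LUMO of partner A at B3LYP-D3(BJ)/def2-SVP, 5.7 eV, is larger than the gap from the HOMO of partner A to the LUMO of partner B at B3LYP-D3(BJ)/def2-SVP, 3.3 eV. What does bending each partner cost? The electronic distortion energy of partner A at B3LYP-D3(BJ)/def2-SVP in the gas phase, 24.8 kcal/mol, is larger than that of partner B, 7.3 kcal/mol. Set against that cost is an electronic interaction energy of -21.9 kcal/mol between the two distorted partners at the transition state at B3LYP-D3(BJ)/def2-SVP in the gas phase. The 24.8 kcal/mol of electronic energy to distort partner A, the 7.3 kcal/mol of electronic energy to distort partner B and the electronic interaction energy of -21.9 kcal/mol between them add up to the barrier of 10.2 kcal/mol in electronic energy above the separated molecules at B3LYP-D3(BJ)/def2-SVP in the gas phase.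

How high is the barrier itself? The calculation arrives at a barrier that comes to 15.3 kcal/mol above the separated molecules, in electronic energy at ωB97M-V/def2-TZVP//B3LYP-D3(BJ)/def2-SVP in the gas phase. Where does the step end? The step closes with a reaction energy that comes to -25.0 kcal/mol between the separate, relaxed molecules of the two sides, in electronic energy at ωB97M-V/def2-TZVP//B3LYP-D3(BJ)/def2-SVP in the gas phase.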